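How far does the barrier of a step like this one shift between two kinds of calculation, and what should I allow for on a next step of the same kind?

Start with what sits on the reacting atoms in `C/[CH:8]=[C:7](\C)N.C[CH2:1][O:9]N>>C[CH:8]([O:9]N)[C:7](C)(N)[CH2:1]C`: C7 carries a methyl group and an amino group, C8 carries a methyl group and one hydrogen, C1 is the methylene end of an ethyl group, and O9, bonded to C1, carries an amino group. This step is classed by the bonds that change in it: a carbon-carbon bond forms, a carbon-oxygen bond forms, a carbon-oxygen bond breaks and a carbon-carbon double bond becomes a single bond; the other members are steps that start from two molecules, taken from a public data set and computed anew, that share this pattern. The class takes in which changing bonds share an atom and leaves out all else in a structure; in size the members go up to 10 non-hydrogen atoms.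

One molecule is an enamine, with C7 and C8 as the two carbons of its double bond. The other is an alkoxyamine, with the carbon-oxygen bond C1-O9 between its ethyl group and its amino group. In this step C1-O9 breaks, C1-C7 forms, O9-C8 forms, and C7-C8 drops to a single bond. At the saddle point C1, C7, C8 and O9 form a ring of four atoms. The product has two new bonds: C7 now bears the ethyl group beside its methyl and amino groups and carries no hydrogen, while C8 now bears O9 with its amino group, beside its methyl group and hydrogen.

The geometries come from B3LYP-D3(BJ)/def2-SVP; the barriers, electronic energies in the gas phase, count from the separated molecules. -2.6 kcal/mol: by so much this step's barrier moves from M06-2X/def2-TZVP, 83.7 kcal/mol, to ωB97M-V/def2-TZVP, 81.1 kcal/mol. Of its class 179 steps are computed alike: for them that move has a median of -2.8 kcal/mol, and eight of ten lie between -4.1 kcal/mol and -1.7 kcal/mol: this step lies inside that span. The barrier at M06-2X/def2-TZVP with the class's median added came within 1.3 kcal/mol of the barrier at ωB97M-V/def2-TZVP in eight of ten or more of these steps: allow for as much on a next step of the class. With nothing added this step's barriers at M06-2X/def2-TZVP and at ωB97M-V/def2-TZVP lie 2.6 kcal/mol apart; with the median added the sum reads 80.9 kcal/mol and misses by 0.2 kcal/mol: within the allowance. This step belongs to the 179 steps counted.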